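`C[CH2:4][C@H:3](C(F)(F)F)[O:2][CH:7]=[O:5]`

H4-O5 forms, while H4-C4 and C3-O2 break, in the reaction `C[CH2:4][C@H:3](C(F)(F)F)[O:2][CH:7]=[O:5]>>C/[CH:4]=[CH:3]/C(F)(F)F.[O:2]=[CH:7][OH:5]`. The step drawn here, read from left to right, is an ester pyrolysis (syn elimination of an acid from a carboxylic or carbonic ester). The reactant, `C[CH2:4][C@@H:3]([O:2][CH:7]=[O:5])C(F)(F)F`, is a formate ester: O2 joins the formyl carbon C7 to C3, and C7 carries O5 as its carbonyl oxygen and one hydrogen. C3 is a stereocentre bearing a trifluoromethyl group, one hydrogen, O2 and C4. C4 is a methylene carbon bearing a methyl group and two hydrogens, one of them H4. The product side holds two separate molecules. One is the alkene `C/[CH:4]=[CH:3]/C(F)(F)F`, with a methyl group on C4 and a trifluoromethyl group on C3, drawn trans across the C4-C3 double bond. In the alkene, C3 and C4 each carry one hydrogen. The other is formic acid, `[O:2]=[CH:7][OH:5]`, in which O5 carries the former H4 and O2 is the carbonyl oxygen. H4 passes from C4 to O5. C4-C3 rises to a double bond, O2-C7 rises to a double bond, and C7-O5 drops to a single bond. At the transition state the reacting atoms C4, C3, O2, C7, O5 and H4 form a ring of six atoms. Electronic energies in the gas phase are used throughout; the geometries come from B3LYP-D3(BJ)/def2-SVP and stay the same at both levels; reaction energies are differences between the separate, relaxed molecules of the two sides. At B3LYP/def2-SVP this step's reaction energy is 14.5 kcal/mol; at B3LYP-D3(BJ)/def2-SVP it is 18.9 kcal/mol: the reaction energy shifts by +4.4 kcal/mol. Among the 220 steps counted for this class, the same change of level shifts the reaction energy by +4.8 kcal/mol in the median, by +3.9 kcal/mol to +6.5 kcal/mol in eight of ten; this step is among those counted and lies inside that span. Given a further step of the class, the class's rule gives its reaction energy at B3LYP-D3(BJ)/def2-SVP as the one at B3LYP/def2-SVP plus 4.8 kcal/mol, usually to within 1.7 kcal/mol, that span's farthest reach from its median; what the margin covers is the shift's spread among the counted steps, not the error of either level. Worked on this step, 14.5 kcal/mol plus 4.8 kcal/mol makes 19.3 kcal/mol; the value computed at B3LYP-D3(BJ)/def2-SVP is 18.9 kcal/mol; 0.4 kcal/mol apart, inside the margin.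

How often such an estimate holds was counted on some computed cases of the class; for further cases it may hold less often.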